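Question: how high is the barrier for the addition of `CN=[N+]=[N-]` to `C=CC(N)=O`, and which numbers can rightly carry that name?

Start from the drawn structures. In the azide `C[N:6]=[N+:5]=[N-:2]`, N6 bears a methyl group, N5 is the central nitrogen with the formal positive charge, and N2 is the terminal nitrogen with the formal negative charge. In the alkene `NC(=O)[CH:7]=[CH2:4]`, C7 carries the primary amide group and C4 is an unsubstituted methylene end. The product `C[N:6]1[N:5]=[N:2][CH2:4][C@@H:7]1C(N)=O` is a ring of five atoms. To reach it, N6-C7 forms and N2-C4 forms, and C7-C4 and N6-N5 each drop to a single bond. The reacting atoms make a ring of five atoms at the saddle point, with the amide carbonyl group s-trans to the reacting C7-C4 double bond.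

The forecaster reasoned that two pi bonds are traded for two sigma bonds and a stable ring, so that the reaction should release much energy. It thought that the lost conjugation between amide and alkene would take something away from this release. The forecaster argued that a real barrier would come from pushing two closed-shell pi systems against each other and from bending the linear azide. It reasoned that the amide group makes the alkene a good partner for the terminal nitrogen, and it expected a barrier as for azide additions to activated alkenes.

For the energies a convention is needed: what follows is electronic energy at ωB97M-V/def2-TZVP on geometries from B3LYP-D3(BJ)/def2-SVP in the gas phase wherever nothing else is named, with each barrier counted from the separated molecules. The saddle point stands at a barrier in electronic energy above the separated molecules at ωB97M-V/def2-TZVP//B3LYP-D3(BJ)/def2-SVP in the gas phase that comes to 17.2 kcal/mol. On the height of the climb, the blind forecast of 21.0 kcal/mol for the barrier in electronic energy above the separated molecules at ωB97M-V/def2-TZVP//B3LYP-D3(BJ)/def2-SVP in the gas phase lies 3.8 kcal/mol over the calculated value. The product side closes with a reaction energy in electronic energy between the separate, relaxed molecules of the two sides at ωB97M-V/def2-TZVP//B3LYP-D3(BJ)/def2-SVP in the gas phase that comes to -32.7 kcal/mol. The blind forecast of -34.0 kcal/mol for the reaction energy in electronic energy between the separate, relaxed molecules of the two sides at ωB97M-V/def2-TZVP//B3LYP-D3(BJ)/def2-SVP in the gas phase lies 1.3 kcal/mol under the calculated value and counts as a hit.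

Now to the kind of energy. With vibrations in their ground state, going from electronic energy to electronic energy with zero-point energy at B3LYP-D3(BJ)/def2-SVP in the gas phase raises the barrier, counted from the separated molecules, by 1.4 kcal/mol. For the thermal step, going from electronic energy to enthalpy at B3LYP-D3(BJ)/def2-SVP in the gas phase moves the barrier, counted from the separated molecules, by 0.6 kcal/mol, which counts as about the same. The free energy of activation is the difference in free energy between the saddle point and the starting molecules, the quantity that enters the rate constant in transition state theory. In its harmonic form the calculation finds a barrier in free energy (harmonic, 1 atm) above the separated molecules at ωB97M-V/def2-TZVP//B3LYP-D3(BJ)/def2-SVP in the gas phase that comes to 31.1 kcal/mol. Changing the standard state leads to a barrier in free energy (harmonic, 1 M) above the separated molecules at ωB97M-V/def2-TZVP//B3LYP-D3(BJ)/def2-SVP in the gas phase that comes to 29.2 kcal/mol. Treating the low modes in another way yields a barrier in free energy (low modes after Grimme, 1 atm) above the separated molecules at ωB97M-V/def2-TZVP//B3LYP-D3(BJ)/def2-SVP in the gas phase that comes to 31.5 kcal/mol.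

Finally the level of theory: keeping the structures of the saddle point and of the minima on both sides as B3LYP-D3(BJ)/def2-SVP gave them, the barrier in electronic energy above the separated molecules in the gas phase is 11.3 kcal/mol at B3LYP-D3(BJ)/def2-SVP, 14.0 kcal/mol at M06-2X/6-31G(d), 19.3 kcal/mol at ωB97X-D/def2-TZVP and 17.2 kcal/mol at ωB97M-V/def2-TZVP. Against the level of the geometry, set against B3LYP-D3(BJ)/def2-SVP, M06-2X/6-31G(d)//B3LYP-D3(BJ)/def2-SVP raises the barrier, counted from the separated molecules, by 2.7 kcal/mol, both in electronic energy in the gas phase. Likewise, set against B3LYP-D3(BJ)/def2-SVP, ωB97X-D/def2-TZVP//B3LYP-D3(BJ)/def2-SVP raises the barrier, counted from the separated molecules, by 8.0 kcal/mol, both in electronic energy in the gas phase.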